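`Cc1cc(Cl)c[n:3]c1.Clc1ccc([C:9](=[O:4])[O:2][OH:8])cc1`

The ring nitrogen N3 of the pyridine bears no substituent, and the ring carbons on either side of it carry hydrogen; the chlorine and the methyl group sit on the next carbons along the ring. In the peracid, O8 carries H8 and is joined to O2. O2 is joined to C9, which also bears the carbonyl oxygen O4 and a benzene ring with a chlorine opposite. The reaction as drawn is `Cc1cc(Cl)c[n:3]c1.Clc1ccc([C:9](=[O:4])[O:2][OH:8])cc1>>Cc1cc(Cl)c[n+:3]([O-:8])c1.Clc1ccc([C:9]([OH:4])=[O:2])cc1`. As drawn, from left to right, this step is an oxidation of a pyridine at nitrogen to its N-oxide by a peracid. Two bonds form, N3-O8 and H8-O4, and two break, O8-H8 and O8-O2. C9-O4 drops to a single bond and O2-C9 gains double-bond character.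

From the structures one would expect the lone pair of N3 to attack O8 along the axis of the O8-O2 bond. One would also expect H8 to swing across to O4 in a cyclic arrangement. The forecaster reasoned that the methyl group would raise the nucleophilicity of N3 slightly. The forecaster reasoned that the chlorine on the same ring would make N3 a poorer donor. The forecaster thought that the chlorine on the other ring would make O8 a better electrophile and lower the barrier. The forecaster assumed that no solvent would stabilise the charge separation developing at nitrogen. The forecaster reasoned that the weak O8-O2 bond would stretch ahead of N3-O8. The forecaster expected the transfer of H8 to finish behind the transition state, which would give a path in two stages. The forecaster judged that a transition state with a partly broken peroxide bond would be central.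

The setting, unless another is named: electronic energy, B3LYP-D3(BJ)/def2-SVP, the gas phase, with a barrier measured from the complex of the two partners. Bond orders are Wiberg bond orders in the IAO basis. The atoms to watch along the path are N3, O8 and H8: 3% into the stretch of the path in which the bonds change, the electronic energy at B3LYP-D3(BJ)/def2-SVP in the gas phase stands at 17.0 kcal/mol above the complex of the two partners; N3-O8 is 2.14 Å long (bond order 0.12), H8-O4 is 1.74 Å long (0.10), O8-H8 is 0.99 Å long (0.74), O8-O2 is 1.53 Å long (0.85).

Where does the transition state lie? The transition state comes at 44% of the stretch of the path in which the bonds change. The peroxide oxygen O8 is again the atom to read, now with O2 as well as N3 beside it: 44% into the stretch of the path in which the bonds change, the electronic energy at B3LYP-D3(BJ)/def2-SVP in the gas phase stands at 24.8 kcal/mol above the complex of the two partners; N3-O8 is 1.81 Å long (bond order 0.49), H8-O4 is 1.61 Å long (0.17), O8-H8 is 1.01 Å long (0.69), O8-O2 is 1.88 Å long (0.45).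

The height of this saddle point is the barrier of the step. The calculation gives a 30.1 kcal/mol barrier at ωB97M-V/def2-TZVP//B3LYP-D3(BJ)/def2-SVP in the gas phase, in electronic energy, above the complex of the two partners. Beside it stands a 24.8 kcal/mol barrier at B3LYP-D3(BJ)/def2-SVP in the gas phase, in electronic energy, above the complex of the two partners. The blind forecast of 18.0 kcal/mol for the barrier in electronic energy above the complex of the two partners at B3LYP-D3(BJ)/def2-SVP in the gas phase proved 6.8 kcal/mol too low. The blind forecast that the transition state would be central does not hold: at the transition state the four forming and breaking bonds stand, on average, at 29% of their change in bond order; under 40% counts as early and over 60% as late, so it is early; the per cent of the stretch measures something else, the place on the way.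

Do the bonds change together or one after the other? The blind forecast that O8-O2 would change before N3-O8 along the path holds: along the path N3-O8 lags behind O8-O2. O8-O2 reaches half of its change at 40% of the stretch of the path in which the bonds change, and N3-O8 reaches half of its change at 57% of that stretch. For the transfer of H8, H8-O4 reaches half of its change at 84% of that stretch, and O8-H8 reaches half of its change at 89% of that stretch. On the shape of the path, the blind forecast that the path would run in two stages does not hold: the path runs in one stage.

The point at 44% of the stretch of the path in which the bonds change is not the path's end: its energy stands 55.7 kcal/mol above the minimum at the product end of the path. The step has a -30.9 kcal/mol reaction energy at B3LYP-D3(BJ)/def2-SVP in the gas phase, in electronic energy, between the minima at the two ends of the path.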